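In `c1ccc(-[c:10]2[n:1][cH:6][cH:4][n:7][n:9]2)cc1.C[Se][CH:5]=[CH2:2]>>C[Se][C@@H:5]1[C@:10]2(c3ccccc3)[N:1]=[CH:6][C@@H:4]([N:7]=[N:9]2)[CH2:2]1`, which bonds have to be made and which have to be broken?

As drawn, from left to right, this step is a Diels-Alder reaction of an azine with an alkene or allene.

Two bonds form, C10-C5 and C4-C2, and no bond drawn in the reactants breaks outright. The left-hand molecule is a triazine: a six-membered ring of C10, N1, C6, C4, N7 and N9, in which C10 and C4 stand opposite each other. The right-hand molecule is methyl vinyl selenide, with C5-C2 as its carbon-carbon double bond. The new bond C10-C5 joins two substituted carbons: C10 bears the phenyl group, and C5 bears the methylselanyl group. The new bond C4-C2 joins the ring carbon C4, which bears one hydrogen, to the methylene end C2.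

The remaining changes are changes of bond order. In the ring, N9-N7 rises to a double bond, and N1-C6 rises to a double bond. C10-N9, C10-N1, N7-C4 and C6-C4 each drop to a single bond. C5-C2 drops to a single bond as well.

The product is one bicyclic molecule with eight ring atoms. C10 and C4 are its bridgeheads, linked by three bridges of two atoms each: N1 and C6, N9 and N7, C5 and C2. C5, C10 and C4 are drawn as stereocentres.

In this class two molecules become one; both reaction energies are differences between the separate, relaxed molecules of the two sides, product side less reactant side; the level is B3LYP-D3(BJ)/def2-SVP in the gas phase, for geometries and harmonic frequencies too; 298.15 K, every species an ideal gas at 1 atm.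

This step's reaction energy is -10.7 kcal/mol in electronic energy and 7.3 kcal/mol in free energy: a correction of +18.0 kcal/mol.

+15.4 kcal/mol is the entropy term by itself: two freely moving molecules have become one, which trades translation and rotation for vibration; zero-point energy and thermal enthalpy make up the other +2.6 kcal/mol of the correction.

Leaving the class aside and counting all 22,021 computed steps in which two molecules become one, none larger than 28 non-hydrogen atoms, the corrections centre on a median of +18.1 kcal/mol, with four in five between +16.1 kcal/mol and +19.7 kcal/mol; a step of an unknown class can go by this: add 18.1 kcal/mol to its electronic reaction energy, give or take 2.0 kcal/mol. That margin comes from the classes counted, most of them cycloadditions, and does not hold for every class: many steps that join two molecules add only about 15 kcal/mol.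

In this one class 586 steps are counted: median correction +18.7 kcal/mol, four fifths of them between +17.4 kcal/mol and +20.2 kcal/mol; this step's own correction lies inside that range.

The reaction energy in free energy of a further step of this class is estimated by its electronic reaction energy plus 18.7 kcal/mol, the margin being 1.5 kcal/mol, that range's farthest reach from its median; what the margin covers is the correction's spread, not the error of a reaction energy.

On this step, by the count of molecules alone, -10.7 kcal/mol plus 18.1 kcal/mol gives 7.4 kcal/mol, 0.1 kcal/mol from the computed 7.3 kcal/mol: inside the count's margin of 2.0 kcal/mol.

With the class's median instead, -10.7 kcal/mol plus 18.7 kcal/mol makes 8.0 kcal/mol, 0.7 kcal/mol away from the computed 7.3 kcal/mol, inside the class's margin of 1.5 kcal/mol; the nearer estimate is the coarser one. B3LYP-D3(BJ)/def2-SVP puts this step's electronic reaction energy too high: on the same geometries ωB97M-V/def2-TZVP gives -16.3 kcal/mol.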